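On the left of `C[CH:2]=[CH2:9].C[CH2:6][C:7](C)(O)[NH2:3]>>[H]/[N:3]=[C:7](/C)O.C[CH:2]([CH3:9])[CH2:6]C`, C7 carries a hydroxyl group, a methyl group, the amino nitrogen N3 with its hydrogen H3, and the methylene carbon C6 of an ethyl group. In the alkene, C2 carries a methyl group and C9 is the terminal methylene end. Partner A is `C[CH2:6][C:7](C)([NH2:3])O`, which bears N3, C6, C7 and H3, and partner B is `[CH2:9]=[CH:2]C`, which bears C2 and C9.

Which bonds have to change? C9-H3 and C2-C6 form, while H3-N3 and C6-C7 break. C7-N3 rises to a double bond, and C2-C9 drops to a single bond. The atoms C2, C9, H3, N3, C7 and C6 make up a ring of six atoms at the transition state.

What should such a step cost? The forecaster reasoned that breaking a carbon-carbon sigma bond in the same step as a hydrogen shift would be costly. The forecaster expected a barrier somewhat below the homolytic cost of that bond.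

How should the work be shared among the bonds? The forecaster expected the hydrogen shift to be the more advanced part. Hydrogen should move readily, so H3-N3 should be stretched past its normal length. The new bond C2-C6 should still be long and loose, because the cleavage of C6-C7 should lag.

What does the saddle point look like? The optimised structure has 1.62 Å for C9-H3 and 2.30 Å for C2-C6 and 1.12 Å for H3-N3 and 2.56 Å for C6-C7 at the transition state. For the new carbon-carbon bond, the forecast of 2.25 Å for C2-C6 is 0.05 Å shorter than the calculated value and counts as a hit. The forecast of 1.30 Å for H3-N3 is 0.18 Å longer than the calculated value.

How far has each bond come? Here the charges are IAO charges and the bond orders are of Wiberg's kind, in the IAO basis, at B3LYP-D3(BJ)/def2-SVP. Of the two breaking bonds, C6-C7 has covered 69% of the way to its product bond order at the transition state, and H3-N3 has covered 29% of the way to its product bond order. Of the two forming bonds, C2-C6 has covered 41% of the way to its product bond order, and C9-H3 has covered 23% of the way to its product bond order. The guess that the hydrogen shift would lead while the cleavage of C6-C7 lagged did not hold. The blind forecast that H3-N3 would be further along than C2-C6 at the transition state has the numbers leaning against it: they put C2-C6 ahead, though not by enough on every measure for a firm call.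

In what sequence do the bonds move? In the calculation, along the path C6-C7 changes before H3-N3, and along the path C9-H3 lags behind C6-C7. Seen as a whole, along the path the bonds change in one stage, and the saddle point is central.

Which partner gives up charge? Between the two molecules, partner A has given up 0.13 e of charge at the transition state, and partner B has taken up 0.13 e of charge at the transition state.

How high is the barrier? For all energies, the level is ωB97M-V/def2-TZVP//B3LYP-D3(BJ)/def2-SVP in the gas phase and the energies are given in electronic energy, unless something else is named; a barrier is counted from the separated molecules. The climb comes out as a barrier in electronic energy above the separated molecules at ωB97M-V/def2-TZVP//B3LYP-D3(BJ)/def2-SVP in the gas phase that comes to 98.0 kcal/mol. On its height, the blind forecast of 48.0 kcal/mol for the barrier in electronic energy above the separated molecules at ωB97M-V/def2-TZVP//B3LYP-D3(BJ)/def2-SVP in the gas phase lies 50.0 kcal/mol under the calculated value.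

What does it cost to bring each partner into shape? The 90.6 kcal/mol of electronic energy to distort partner A, the 12.7 kcal/mol of electronic energy to distort partner B and the electronic interaction energy of -19.3 kcal/mol between them add up to the barrier of 84.0 kcal/mol in electronic energy above the separated molecules at B3LYP-D3(BJ)/def2-SVP in the gas phase.

Where does the step end? The two sides are separated by a reaction energy in electronic energy between the separate, relaxed molecules of the two sides at ωB97M-V/def2-TZVP//B3LYP-D3(BJ)/def2-SVP in the gas phase that comes to -13.6 kcal/mol.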